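`C[CH:3]=[C:2]=O.CC(C)(C)[CH:5]=[O:7]>>CC(C)(C)[C@@H:5]1[C@@H:3](C)[C:2](=O)[O:7]1`

`C[CH:3]=[C:2]=O.FC(F)(F)[CH:5]=[O:7]>>C[C@@H:3]1[C:2](=O)[O:7][C@H:5]1C(F)(F)F`

Read from left to right, both reactions drawn here are of one class: each is a [2+2] cycloaddition of a ketene with a carbonyl compound to a beta-lactone.

The tert-butyl member and the trifluoromethyl member both start from one ketene: C3 carries a methyl group and a hydrogen and is doubly bonded to C2, and C2 is doubly bonded to its own oxygen. The partner in each reaction is an aldehyde, in which C5 bears a hydrogen and is doubly bonded to O7. Two bonds form in both reactions: C3-C5 joins the ketene's methyl-bearing carbon to the aldehyde carbon, and C2-O7 joins the ketene's carbonyl carbon to the aldehyde oxygen. C3-C2 drops to a single bond, and C5-O7 drops to a single bond. The oxygen on C2 stays doubly bonded. The one group that is changed stands on C5, an atom of the new bond C3-C5: a tert-butyl group in the tert-butyl member, a trifluoromethyl group in the trifluoromethyl member. Each product is a beta-lactone with a four-membered ring. Its ring atoms are C2, C3, C5 and O7, with O7 bonded back to C2. The methyl group stands on C3, and each product is drawn as one stereoisomer, with a defined configuration at C3 and at C5.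

No structure is optimised anew for either level: the geometries are those of B3LYP-D3(BJ)/def2-SVP; either member's barrier starts from the separated molecules; a gap is called only where it is larger than 1.0 kcal/mol; all barriers here are electronic energies in the gas phase.

At B3LYP-D3(BJ)/def2-SVP the barrier is 18.3 kcal/mol for the tert-butyl member and 15.5 kcal/mol for the trifluoromethyl member; the trifluoromethyl member's is the lower by 2.8 kcal/mol.

At B3LYP-D3(BJ)/def2-TZVP the calculation gives 21.1 kcal/mol for the tert-butyl member and 18.1 kcal/mol for the trifluoromethyl member; the trifluoromethyl member's is the lower by 3.0 kcal/mol.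

Set against B3LYP-D3(BJ)/def2-SVP, B3LYP-D3(BJ)/def2-TZVP moves the tert-butyl member's barrier by +2.8 kcal/mol and the trifluoromethyl member's by +2.6 kcal/mol; the gap, the trifluoromethyl member's barrier less the tert-butyl member's, goes from -2.8 kcal/mol to -3.0 kcal/mol: a move of 0.2 kcal/mol.

Taking the counted pairs of the class together, 461 pairs of 357 reactions, 2.8 kcal/mol is the median size of a barrier's move and 0.4 kcal/mol that of a gap's; eight of ten gaps move by 0.8 kcal/mol or less; the order that is called at B3LYP-D3(BJ)/def2-SVP, in 338 pairs, stands at B3LYP-D3(BJ)/def2-TZVP in 323, is turned round in none and is too close to call in 15; this pair is one of those counted.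

For a further pair of this class, what the gap is at B3LYP-D3(BJ)/def2-SVP serves as the estimate at B3LYP-D3(BJ)/def2-TZVP, and 0.8 kcal/mol is what eight of ten keep within; a barrier by itself moves by 2.8 kcal/mol in the median, at least twice as far as a gap (0.4 kcal/mol); these numbers leave aside how near either level comes to the truth.

With 0.2 kcal/mol, the move of this pair's gap lies within the 0.8 kcal/mol that eight of ten keep; and the order stands: the lower barrier is the trifluoromethyl member's at B3LYP-D3(BJ)/def2-SVP and at B3LYP-D3(BJ)/def2-TZVP.

How often such an estimate holds was counted on some computed cases of the class; for further cases it may hold less often.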